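Which groups sit on or next to the reacting atoms of this step? The drawing has them all: `C[C@H:9]1[C:5](=[O:4])[CH2:7][CH:8]=[C:6]1c1cc(F)cc(F)c1>>C/[CH:9]=[C:6](/c1cc(F)cc(F)c1)[CH:8]=[CH2:7].[C-:5]#[O+:4]`.

As drawn, from left to right, this step is a cheletropic loss of carbon monoxide from a cyclic ketone to a diene.

What surrounds the carbonyl carbon? C5 is double-bonded to O4 and has two carbon neighbours in the ring, C9 and C7. C9 bears a methyl group and one hydrogen, and it is a stereocentre. C7 is a methylene group. Going round from C5, the ring runs through C7, C8, C6 and C9, and so has five members.

Where is the carbon-carbon double bond of the ketone? It joins C6 to C8. C8 bears one hydrogen. C6 bears a phenyl group with a fluorine atom on each of its two meta positions, and it is bonded to C9 as well. Each end of this double bond therefore stands one atom away from C5, with C7 on one side and C9 on the other.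

Which bonds break? Two bonds break, C9-C5 and C7-C5, and both of them end at C5. The carbonyl carbon leaves the ring with O4 still attached, and C5-O4 rises to a triple bond.

What becomes of the four carbons that remain in the chain? C9-C6 rises to a double bond. C8-C7 rises to a double bond. C6-C8 drops to a single bond.

What is new in the products? One is carbon monoxide, `[C-]#[O+]`. The other is the open-chain diene `[CH2:7]=[CH:8]/[C:6](=[CH:9]\C)c1cc(F)cc(F)c1`, which has a terminal methylene group at C7. Its stereocentre is gone, and its methyl group stands trans to the difluorophenyl group across the new double bond.

Counted from the reactant at its lowest located minimum; in this class one molecule passes through the saddle point; all at B3LYP-D3(BJ)/def2-SVP in the gas phase, the geometries and harmonic frequencies too. Zero-point energy is what a molecule's vibrations keep at absolute zero; a barrier takes in its change from starting point to saddle point. In electronic energy 57.5 kcal/mol, with zero-point energy 54.6 kcal/mol: this reaction's correction comes to -2.9 kcal/mol. 383 reactions of the class are counted: their median correction is -2.5 kcal/mol, and four of five run from -2.8 kcal/mol to -2.3 kcal/mol. For a further reaction of the class: its electronic barrier less 2.5 kcal/mol, margin 0.3 kcal/mol: enough in at least four of five counted reactions. 57.5 kcal/mol less 2.5 kcal/mol leaves 55.0 kcal/mol; computed: 54.6 kcal/mol; the gap, 0.4 kcal/mol, lies outside the margin.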